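Which bonds change in `N#C/[CH:3]=[CH:5]/[CH:9]=[CH2:4].C1CC1[CH:6]=[O:1]>>N#C[C@H:3]1[CH:5]=[CH:9][CH2:4][C@H:6](C2CC2)[O:1]1`, and what does the calculation give for the barrier of this step? As drawn, from left to right, this step is a hetero-Diels-Alder reaction of a diene with a heterodienophile. C4-C6 forms and C3-O1 forms; these are the two bonds to be made. C6-O1 drops to a single bond, C5-C3 drops to a single bond, C4-C9 drops to a single bond, and C9-C5 rises to a double bond. The diene `[CH2:4]=[CH:9]/[CH:5]=[CH:3]/C#N` is an open chain of four carbons, C3, C5, C9 and C4. C3 bears a cyano group and one hydrogen, and C4 is a methylene end. The heterodienophile `[O:1]=[CH:6]C1CC1` is an aldehyde: C6 bears one hydrogen and a cyclopropyl group, and O1 is its oxygen. The product `N#C[C@H:3]1[CH:5]=[CH:9][CH2:4][C@H:6](C2CC2)[O:1]1` holds a new six-membered ring of five carbons and one oxygen, in which O1 links C3 to C6. C3 now bears O1 beside its cyano group, C6 bears C4 beside its cyclopropyl group, and both are stereocentres as drawn. The two barriers are taken from the separated molecules; one level serves throughout, B3LYP-D3(BJ)/def2-SVP in the gas phase, for geometries and harmonic frequencies too; in this class two molecules meet at the saddle point. The transition state computed for this step is the exo one; the endo one lies lower in energy. No vibration is ever at rest; what all of them keep at absolute zero is the zero-point energy, and its change enters the barrier. This step's barrier: 28.2 kcal/mol in electronic energy, 29.9 kcal/mol with zero-point energy; the correction is +1.7 kcal/mol. In the 630 steps counted for this class the median correction is +2.0 kcal/mol, four in five from +1.4 kcal/mol to +2.5 kcal/mol; this step's correction lies inside that range. With only the electronic barrier of a further step in hand: add 2.0 kcal/mol, keep 0.6 kcal/mol as margin; at least four of five counted steps lay inside. For this step the sum is 30.2 kcal/mol, the computed barrier 29.9 kcal/mol: a gap of 0.3 kcal/mol, inside the margin.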